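I read the bonds straight off the drawing: `C=C/C=C/[c:2]1o[cH:4][cH:3][cH:6]1.C1COC([CH:1]=[O:7])O1>>C=C/C=C/[C@@:2]12O[C@@H:4]([CH:3]=[CH:6]1)[O:7][C@H:1]2C1OCCO1`. C2-C1 forms. C4-O7 forms. C1-O7 drops to a single bond. In the five-membered ring, C2-C6 drops to a single bond and C3-C4 drops to a single bond, while C6-C3 rises to a double bond. The step drawn here, read from left to right, is a hetero-Diels-Alder reaction of a diene with a heterodienophile.

I check the connections. C2 and C4 are the two ring carbons bonded to the ring oxygen, and they are the ends of the four-carbon unit. C2 carries the open chain with its two double bonds, and the drawing leaves that chain unchanged. C1 is the aldehyde carbon, and it carries a five-membered ring with two oxygens. In the product, C1 and O7 belong to a new six-membered ring with C2, C6, C3 and C4. The saddle point has a ring of six reacting atoms and is endo.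

That settles the bonds. Now I need the energy, and three questions are open. How high is the saddle point? From which zero do I count it? What happens to the number when I change the level, and then the medium?

I fix the convention now: unless the sentence names something else, read every energy as electronic energy at ωB97M-V/def2-TZVP on geometries from B3LYP-D3(BJ)/def2-SVP in the gas phase and every barrier as measured from the separated molecules. The step carries a 21.5 kcal/mol barrier above the separated molecules, in electronic energy at ωB97M-V/def2-TZVP//B3LYP-D3(BJ)/def2-SVP in the gas phase.

Next I take the other zero, the minimum where the two partners already sit as one complex. From there I get a 27.4 kcal/mol barrier above the complex of the two partners, in electronic energy at ωB97M-V/def2-TZVP//B3LYP-D3(BJ)/def2-SVP in the gas phase.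

I want the gap between the two zeros on its own. Counted from the complex of the two partners the barrier in electronic energy at B3LYP-D3(BJ)/def2-SVP in the gas phase is 8.3 kcal/mol higher than counted from the separated molecules. One caution: in a basis of this size each partner borrows the other's basis functions once the two are close, which lowers the complex and the transition state by a few kcal/mol against the separated molecules (basis-set superposition).

That finishes the question of the zero. I move to the method and keep the structures untouched.

Level after level on the same structures (the saddle point and the minima on both sides, from B3LYP-D3(BJ)/def2-SVP), the barrier in electronic energy above the separated molecules in the gas phase reads 21.9 kcal/mol at B3LYP-D3(BJ)/def2-SVP, 21.0 kcal/mol at B3LYP-D3(BJ)/6-31G(d), 23.5 kcal/mol at M06-2X/def2-TZVP, 25.7 kcal/mol at ωB97X-D/def2-TZVP and 21.5 kcal/mol at ωB97M-V/def2-TZVP. I take the shifts one at a time. With B3LYP-D3(BJ)/def2-SVP as the reference, B3LYP-D3(BJ)/6-31G(d)//B3LYP-D3(BJ)/def2-SVP moves the barrier, counted from the separated molecules, by no more than 0.9 kcal/mol, in electronic energy in the gas phase: the two values count as about the same. Next, with B3LYP-D3(BJ)/def2-SVP as the reference, M06-2X/def2-TZVP//B3LYP-D3(BJ)/def2-SVP gives a barrier, counted from the separated molecules, that is 1.6 kcal/mol higher, in electronic energy in the gas phase. Then, with B3LYP-D3(BJ)/def2-SVP as the reference, ωB97X-D/def2-TZVP//B3LYP-D3(BJ)/def2-SVP gives a barrier, counted from the separated molecules, that is 3.8 kcal/mol higher, in electronic energy in the gas phase.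

The medium comes now, and I go through it model by model. At B3LYP-D3(BJ)/def2-SVP, in electronic energy, a conductor-like polarizable continuum model of acetonitrile in place of the gas phase moves the barrier, counted from the separated molecules, by 0.6 kcal/mol: the two values count as about the same. Then, at B3LYP-D3(BJ)/def2-SVP, in electronic energy, the SMD (solvation model based on density) continuum model of acetonitrile in place of the gas phase moves the barrier, counted from the separated molecules, by 0.8 kcal/mol: the two values count as about the same. Next, at B3LYP-D3(BJ)/def2-SVP, in electronic energy, a conductor-like polarizable continuum model of toluene in place of the gas phase moves the barrier, counted from the separated molecules, by 0.3 kcal/mol: the two values count as about the same.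

One question remains: where does the step lead? I note a reaction energy that comes to 16.0 kcal/mol between the minima at the two ends of the path, in electronic energy at B3LYP-D3(BJ)/def2-SVP in the gas phase. I finish on a reaction energy that comes to 7.3 kcal/mol between the minima at the two ends of the path, in electronic energy at ωB97M-V/def2-TZVP//B3LYP-D3(BJ)/def2-SVP in the gas phase.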